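Trace the step `Cc1ccc([Se@@:8](=[O:4])[C@@H:1](C)[CH3:5])cc1>>Cc1ccc([Se:8][OH:4])cc1.C[CH:1]=[CH2:5]` along its path from the reactant end to the product end, and state where the transition state lies and how the bonds change against one another.

At the reactant end of the path stands `Cc1ccc([Se@@:8](=[O:4])[C@@H:1](C)[CH3:5])cc1`, with every bond as drawn on the left. Se8 carries three groups: a benzene ring with a methyl group opposite to it, O4 by a double bond, and C1. C1 in turn bears one hydrogen, a methyl group and C5, and C5 is a methyl carbon that holds H5. As drawn, from left to right, this step is a selenoxide syn elimination. On the right of the arrow stand two molecules, `Cc1ccc([Se:8][OH:4])cc1` and `C[CH:1]=[CH2:5]`. Comparing the two sides atom by atom, H5-O4 forms, H5-C5 breaks and C1-Se8 breaks. In `[CH2:5]=[CH:1]C` C5-C1 rises to a double bond. The selenium-oxygen bond is drawn double on the left and single on the right. The benzene ring and its methyl group stay on Se8 and appear the same on both sides. The atoms that take part are H5, C5, C1, Se8 and O4.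

Energies and bond orders come next. What follows is electronic energy at B3LYP-D3(BJ)/def2-SVP in the gas phase wherever nothing else is named, with each barrier counted from the minimum at the reactant end of the path. By bond order is meant the Wiberg bond order in the IAO basis, by charge the IAO charge. The atoms to watch along the path are H5, with its two neighbours C5 and O4, and C1 with its neighbour Se8. In the calculation, at 4% of the stretch of the path in which the bonds change the electronic energy at B3LYP-D3(BJ)/def2-SVP in the gas phase is 5.0 kcal/mol above the minimum at the reactant end of the path, with H5-O4 at 2.00 Å (bond order 0.06), H5-C5 at 1.11 Å (0.89), C1-Se8 at 2.16 Å (0.75).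

Where does the transition state lie? The transition state lies at 54% of the stretch of the path in which the bonds change. The climb to that saddle point comes out as a 17.7 kcal/mol barrier in electronic energy above the minimum at the reactant end of the path at B3LYP-D3(BJ)/def2-SVP in the gas phase. Beside it stands a 26.0 kcal/mol barrier in electronic energy above the minimum at the reactant end of the path at ωB97M-V/def2-TZVP//B3LYP-D3(BJ)/def2-SVP in the gas phase.

How far have H5-O4, H5-C5 and C1-Se8 come at that saddle point? The three forming and breaking bonds have made 47% of their change in bond order at the transition state, on average: by that measure (under 40% early, over 60% late) it is central; where it lies on the way, in per cent of the stretch, is another measure.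

Do H5-C5 and H5-O4 change together along the path, or one after the other? Along the path H5-C5 and H5-O4 change together. And how do the bonds stand against one another at the transition state? At the transition state, H5-C5 and H5-O4 are about equally far along, and at the transition state, C1-Se8 and H5-C5 are about equally far along. The path runs in one stage.

On the far side of the transition state, H5 between C5 and O4 and then C1 with Se8 are the atoms to read again. At 75% of the stretch of the path in which the bonds change the electronic energy at B3LYP-D3(BJ)/def2-SVP in the gas phase is 7.5 kcal/mol above the minimum at the reactant end of the path, with H5-O4 at 1.00 Å (bond order 0.74), H5-C5 at 1.74 Å (0.12), C1-Se8 at 2.66 Å (0.15). At 75% of that stretch the path is not yet at its end: the energy there lies 11.4 kcal/mol above the minimum at the product end of the path. The calculation gives for the whole step a -3.9 kcal/mol reaction energy in electronic energy between the minima at the two ends of the path at B3LYP-D3(BJ)/def2-SVP in the gas phase.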